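To get across `COC[N+:8]([BH-:6](C)C)=[C:1](C)C>>COC[N:8]([B:6](C)C)[CH:1](C)C`, H6-C1 has to form and B6-H6 has to break. Read the left side as any synthetic chemist reads a drawing. Boron B6 carries two methyl groups and the hydrogen H6. Nitrogen N8 carries the methoxymethyl group, the boron, and a double bond to C1, and C1 has two methyl groups of its own. N8 bears a formal plus charge and B6 a formal minus charge. On the right side, C1-N8 drops to a single bond, C1 holds the former H6, and both formal charges are gone. The step drawn here, read from left to right, is a hydride shift from boron to carbon in the Lewis adduct of a borane and an imine. The step starts from the Lewis adduct of the borane and the imine, and the B-N bond stays; this calculation treats that adduct alone, in the gas phase.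

The saddle point and the minima on both sides were optimised at B3LYP-D3(BJ)/def2-SVP in the gas phase. Every other level here is a single point on those same structures. Anyone taking a barrier out of a paper needs to know which level stands behind it. What does each change of level do to the barrier of this one saddle point? How high is the barrier at each level? And what is the reaction energy at each? What follows is electronic energy at B3LYP-D3(BJ)/def2-SVP in the gas phase wherever nothing else is named, with each barrier counted from the reactant at its lowest located minimum.

Take the shifts first, and begin with the two levels that share a basis set. Set against B3LYP-D3(BJ)/def2-SVP, B3LYP/6-31G(d)//B3LYP-D3(BJ)/def2-SVP moves the barrier, counted from the reactant at its lowest located minimum, by 0.7 kcal/mol, which counts as about the same, both in electronic energy in the gas phase. The second of that pair is next. Set against B3LYP-D3(BJ)/def2-SVP, B3LYP-D3(BJ)/6-31G(d)//B3LYP-D3(BJ)/def2-SVP moves the barrier, counted from the reactant at its lowest located minimum, by 0.8 kcal/mol, which counts as about the same, both in electronic energy in the gas phase. Now stay on the basis set of the geometry's own level and change the functional. Set against B3LYP-D3(BJ)/def2-SVP, PBE0-D3(BJ)/def2-SVP//B3LYP-D3(BJ)/def2-SVP lowers the barrier, counted from the reactant at its lowest located minimum, by 1.4 kcal/mol, both in electronic energy in the gas phase. Two levels remain, each with a functional and a basis set of its own. Set against B3LYP-D3(BJ)/def2-SVP, ωB97M-V/def2-TZVP//B3LYP-D3(BJ)/def2-SVP moves the barrier, counted from the reactant at its lowest located minimum, by 0.1 kcal/mol, which counts as about the same, both in electronic energy in the gas phase. Then the last one. Set against B3LYP-D3(BJ)/def2-SVP, ωB97X-D/6-311+G(d,p)//B3LYP-D3(BJ)/def2-SVP moves the barrier, counted from the reactant at its lowest located minimum, by 0.5 kcal/mol, which counts as about the same, both in electronic energy in the gas phase.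

Now the barriers themselves, in the same order of levels, with the geometry's own level in front. Keeping the structures of the saddle point and of the minima on both sides as B3LYP-D3(BJ)/def2-SVP gave them, the barrier in electronic energy above the reactant at its lowest located minimum in the gas phase is 23.9 kcal/mol at B3LYP-D3(BJ)/def2-SVP, 24.6 kcal/mol at B3LYP/6-31G(d), 24.7 kcal/mol at B3LYP-D3(BJ)/6-31G(d), 22.5 kcal/mol at PBE0-D3(BJ)/def2-SVP, 23.8 kcal/mol at ωB97M-V/def2-TZVP and 24.4 kcal/mol at ωB97X-D/6-311+G(d,p).

The last question concerns the whole step, from the left structure to the right one, and the levels come in the same order again. The calculation comes to a -31.7 kcal/mol reaction energy in electronic energy between the separate, relaxed molecules of the two sides at B3LYP-D3(BJ)/def2-SVP in the gas phase. Next stands a -30.8 kcal/mol reaction energy in electronic energy between the separate, relaxed molecules of the two sides at B3LYP/6-31G(d)//B3LYP-D3(BJ)/def2-SVP in the gas phase, and beside it a -30.8 kcal/mol reaction energy in electronic energy between the separate, relaxed molecules of the two sides at B3LYP-D3(BJ)/6-31G(d)//B3LYP-D3(BJ)/def2-SVP in the gas phase. The step then carries a -32.6 kcal/mol reaction energy in electronic energy between the separate, relaxed molecules of the two sides at PBE0-D3(BJ)/def2-SVP//B3LYP-D3(BJ)/def2-SVP in the gas phase. For the remaining two, the step shows a -32.1 kcal/mol reaction energy in electronic energy between the separate, relaxed molecules of the two sides at ωB97M-V/def2-TZVP//B3LYP-D3(BJ)/def2-SVP in the gas phase, and then a -33.2 kcal/mol reaction energy in electronic energy between the separate, relaxed molecules of the two sides at ωB97X-D/6-311+G(d,p)//B3LYP-D3(BJ)/def2-SVP in the gas phase.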